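`OC[CH2:1][O:3][CH2:4][CH3:7]`

Three bonds have to break and one has to form: C7-H7 breaks, C4-O3 breaks, C1-H1 breaks, and H7-H1 forms. The reactant `OC[CH2:1][O:3][CH2:4][CH3:7]` is an ether whose oxygen O3 carries an ethyl group (C4, C7) on one side and, on the other, the carbon C1 that leads on to the hydroxymethyl end. H7 is a hydrogen of the terminal methyl carbon C7; H1 is one of the hydrogens on C1. When these two hydrogens leave as `[H][H]`, the ethyl fragment is cut off at O3 and C7-C4 rises to a double bond, which gives `[CH2:7]=[CH2:4]`. On the other side, O3-C1 rises to a double bond, and what remains is the aldehyde `[O:3]=[CH:1]CO`. Followed round, the atoms H7, C7, C4, O3, C1 and H1 are each joined to the next by a bond that changes, and at the saddle point the reacting atoms form a ring of six atoms. One molecule becomes three in a single step.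

The saddle point and the minima on both sides were optimised at B3LYP-D3(BJ)/def2-SVP, and the other levels are single points on those geometries. How high is the barrier of this step, and how much does the number move when the level changes? For what comes next, energies are given in electronic energy at B3LYP-D3(BJ)/def2-SVP in the gas phase, unless something else is named, and a barrier is counted from the minimum at the reactant end of the path. At the geometry's own level the calculation gives a barrier in electronic energy above the minimum at the reactant end of the path at B3LYP-D3(BJ)/def2-SVP in the gas phase that comes to 74.6 kcal/mol. The products are reached with a reaction energy in electronic energy between the minima at the two ends of the path at B3LYP-D3(BJ)/def2-SVP in the gas phase that comes to 40.2 kcal/mol.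

Next comes the same functional with the dispersion term left out, for which the calculation gives a barrier in electronic energy above the minimum at the reactant end of the path at B3LYP/def2-SVP//B3LYP-D3(BJ)/def2-SVP in the gas phase that comes to 75.9 kcal/mol. As for the shift, going from B3LYP-D3(BJ)/def2-SVP to B3LYP/def2-SVP//B3LYP-D3(BJ)/def2-SVP, in electronic energy in the gas phase, raises the barrier, counted from the minimum at the reactant end of the path, by 1.3 kcal/mol. The reaction energy is then a reaction energy in electronic energy between the minima at the two ends of the path at B3LYP/def2-SVP//B3LYP-D3(BJ)/def2-SVP in the gas phase that comes to 39.4 kcal/mol.

The third level differs in both functional and basis set, and the calculation gives a barrier in electronic energy above the minimum at the reactant end of the path at ωB97M-V/def2-TZVP//B3LYP-D3(BJ)/def2-SVP in the gas phase that comes to 80.7 kcal/mol. Here going from B3LYP-D3(BJ)/def2-SVP to ωB97M-V/def2-TZVP//B3LYP-D3(BJ)/def2-SVP, in electronic energy in the gas phase, raises the barrier, counted from the minimum at the reactant end of the path, by 6.1 kcal/mol. For the products the calculation gives a reaction energy in electronic energy between the minima at the two ends of the path at ωB97M-V/def2-TZVP//B3LYP-D3(BJ)/def2-SVP in the gas phase that comes to 40.1 kcal/mol.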